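What can be trusted before any energy is known? The drawing can: `[CH2:7]=[CH:3][CH:4]=[O:9].C/[CH:6]=[CH:2]/Sc1ccccc1>>C[C@@H:6]1[CH2:7][CH:3]=[CH:4][O:9][C@H:2]1Sc1ccccc1`. Which groups touch the reacting atoms? In `[CH2:7]=[CH:3][CH:4]=[O:9]` the carbonyl oxygen O9 sits on C4, and C4 is joined through C3 to the methylene end C7. In `C/[CH:6]=[CH:2]/Sc1ccccc1` the phenylthio group sits on C2 and the methyl group sits on C6, the two carbons of the double bond.

What has to change? Two new bonds are needed: C7-C6 forms and O9-C2 forms. A ring of six atoms closes, holding C7, C3, C4, O9, C2 and C6. C3-C4 rises to a double bond. C4-O9 drops to a single bond, C7-C3 drops to a single bond and C6-C2 drops to a single bond.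

The step drawn here, read from left to right, is a hetero-Diels-Alder reaction of a heterodiene with an alkene. The donor group on the alkene sits under the heterodiene's two inner atoms, and the group on the alkene's other carbon points away from them.

What could be inferred from these structures alone? The forecaster reasoned that the carbonyl made the enal electron poor and that the sulfur lone pair made the alkene electron rich. Sulfur was thought to be a weaker donor than oxygen, so the activation should be moderate. The forecaster judged the carbonyl pi bond to be a strong one to lose, so the step should be clearly downhill but less so than an all-carbon cycloaddition.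

Before any number can be weighed, its terms must be fixed. Here the level is ωB97M-V/def2-TZVP//B3LYP-D3(BJ)/def2-SVP in the gas phase, energies are told in electronic energy and a barrier is measured from the separated molecules, save where something else is named. How high is the saddle point? The calculation returns an 18.1 kcal/mol barrier at ωB97M-V/def2-TZVP//B3LYP-D3(BJ)/def2-SVP in the gas phase, in electronic energy, above the separated molecules. The blind forecast of 24.0 kcal/mol for the barrier in electronic energy above the separated molecules at ωB97M-V/def2-TZVP//B3LYP-D3(BJ)/def2-SVP in the gas phase turned out 5.9 kcal/mol too high.

From where else can the count start? The two partners form a complex at the reactant end of the path, and from that minimum the calculation has a 21.2 kcal/mol barrier at ωB97M-V/def2-TZVP//B3LYP-D3(BJ)/def2-SVP in the gas phase, in electronic energy, above the complex of the two partners. How far apart do the two zeros lie at the level of the geometry? Counted from the complex of the two partners the barrier in electronic energy at B3LYP-D3(BJ)/def2-SVP in the gas phase is 6.6 kcal/mol higher than counted from the separated molecules. The depth of the complex is no sharp number here: in a double-zeta basis close partners borrow each other's basis functions, and that lowers both the complex and the transition state by a few kcal/mol against the separated molecules.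

What does the choice of method do on its own? With the saddle point and the minima on both sides kept as optimised at B3LYP-D3(BJ)/def2-SVP, the barrier in electronic energy above the separated molecules in the gas phase comes to 10.1 kcal/mol at B3LYP-D3(BJ)/def2-SVP, 15.0 kcal/mol at M06-2X/6-31G(d), 11.3 kcal/mol at PBE0-D3(BJ)/def2-TZVP and 18.1 kcal/mol at ωB97M-V/def2-TZVP. Taking the geometry's own level as the reference, from B3LYP-D3(BJ)/def2-SVP to M06-2X/6-31G(d)//B3LYP-D3(BJ)/def2-SVP the barrier, counted from the separated molecules, rises by 4.9 kcal/mol; both barriers are in electronic energy in the gas phase. In the second comparison, from B3LYP-D3(BJ)/def2-SVP to PBE0-D3(BJ)/def2-TZVP//B3LYP-D3(BJ)/def2-SVP the barrier, counted from the separated molecules, rises by 1.2 kcal/mol; both barriers are in electronic energy in the gas phase.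

Where does the step lead? The step delivers a reaction energy of -26.3 kcal/mol at ωB97M-V/def2-TZVP//B3LYP-D3(BJ)/def2-SVP in the gas phase, in electronic energy, between the minima at the two ends of the path. The geometry's own level gives a reaction energy of -23.2 kcal/mol at B3LYP-D3(BJ)/def2-SVP in the gas phase, in electronic energy, between the minima at the two ends of the path. The calculation also holds a reaction energy of -30.9 kcal/mol at ωB97M-V/def2-TZVP//B3LYP-D3(BJ)/def2-SVP in the gas phase, in electronic energy, between the separate, relaxed molecules of the two sides. The blind forecast of -21.0 kcal/mol for the reaction energy in electronic energy between the separate, relaxed molecules of the two sides at ωB97M-V/def2-TZVP//B3LYP-D3(BJ)/def2-SVP in the gas phase turned out 9.9 kcal/mol too high.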